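Let us start with what is drawn on the board. The diene `[CH2:6]=[CH:4][C:9](=[CH2:2])F` carries a fluorine on C9, an inner carbon, and its two ends C2 and C6 are plain methylene groups. The other partner, `CO/[CH:7]=[CH:3]/[N+](=O)[O-]`, has a methoxy group on C7 and a nitro group on C3, on opposite sides of the double bond. C6-C3 forms and C2-C7 forms, so a six-membered carbocycle closes. C4-C9 rises to a double bond, with the fluorine still on C9, while C2-C9, C4-C6 and C3-C7 drop to single bonds. We end at `CO[C@H]1CC(F)=CC[C@@H]1[N+](=O)[O-]`, where the methoxy and nitro groups stand on neighbouring saturated carbons.

What would one expect from the structures alone? The forecaster reasoned that the nitro group pulls electrons while the methoxy group pushes them into the same alkene. It thought that the fluorine leaves the diene only mildly electron-rich. The forecaster judged that the pairing should still be a favourable one, though the methoxy group would dilute the activation by the nitro group. The barrier was therefore expected to lie somewhat under that of an unactivated cycloaddition of this kind. For the reaction energy the forecaster argued that turning two pi bonds into two sigma bonds should release a good deal of energy. It thought that the fluorine on the alkene and the lost push-pull stabilisation would trim this somewhat.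

Now we need energies, and a convention for them: unless something else is named, an energy here is an electronic energy at ωB97M-V/def2-TZVP on geometries from B3LYP-D3(BJ)/def2-SVP in the gas phase, and a barrier is counted from the separated molecules. For this endo saddle point, with its ring of six reacting atoms, we find a barrier in electronic energy above the separated molecules at ωB97M-V/def2-TZVP//B3LYP-D3(BJ)/def2-SVP in the gas phase that comes to 23.4 kcal/mol. The blind forecast of 17.0 kcal/mol for the barrier in electronic energy above the separated molecules at ωB97M-V/def2-TZVP//B3LYP-D3(BJ)/def2-SVP in the gas phase lies 6.4 kcal/mol under the calculated value. On the far side of the hill, the blind forecast of -35.0 kcal/mol for the reaction energy in electronic energy between the separate, relaxed molecules of the two sides at ωB97M-V/def2-TZVP//B3LYP-D3(BJ)/def2-SVP in the gas phase lies 10.0 kcal/mol over the calculated value.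

That same saddle point can be quoted in other kinds of energy. As a next entry on the board, going from electronic energy to electronic energy with zero-point energy at B3LYP-D3(BJ)/def2-SVP in the gas phase raises the barrier, counted from the separated molecules, by 1.4 kcal/mol. The enthalpy of activation is the difference in enthalpy between the saddle point and the starting molecules, thermal terms included. Here going from electronic energy to enthalpy at B3LYP-D3(BJ)/def2-SVP in the gas phase moves the barrier, counted from the separated molecules, by 0.6 kcal/mol, which counts as about the same. With the free energy, going from electronic energy to free energy (harmonic, 1 atm) at B3LYP-D3(BJ)/def2-SVP in the gas phase raises the barrier, counted from the separated molecules, by 15.0 kcal/mol. Treating the low modes after Grimme and moving to the other standard state, we arrive at a barrier in free energy (low modes after Grimme, 1 M) above the separated molecules at ωB97M-V/def2-TZVP//B3LYP-D3(BJ)/def2-SVP in the gas phase that comes to 36.8 kcal/mol.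

Then the level of theory. Keeping the structures of the saddle point and of the minima on both sides as B3LYP-D3(BJ)/def2-SVP gave them, the barrier in electronic energy above the separated molecules in the gas phase is 16.6 kcal/mol at B3LYP-D3(BJ)/def2-SVP, 20.1 kcal/mol at M06-2X/6-311+G(d,p), 18.2 kcal/mol at M06-2X/6-31G(d), 24.7 kcal/mol at ωB97X-D/def2-TZVP and 23.4 kcal/mol at ωB97M-V/def2-TZVP.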